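What can be read off the drawing alone? The reactant `[CH:4]#[C:3][C@@H:2](C#N)[CH2:1][OH:5]` has one central carbon, C2, that carries four different things: a hydrogen, a cyano group, the ethynyl group made of C3 and C4, and the hydroxymethyl group made of C1, O5 and H5. The products are `C=C=CC#N` and `C=O`. Written with labels, the step is `N#C[C@H:2]([C:3]#[CH:4])[CH2:1][OH:5]>>N#C[CH:2]=[C:3]=[CH2:4].[O:5]=[CH2:1]`.

Which bonds have to change? C4-H5 forms. O5-H5 breaks. C1-C2 breaks. O5-C1 rises to a double bond, C2-C3 rises to a double bond, and the triple bond C3-C4 goes down by one order to a double bond. The atoms H5, O5, C1, C2, C3 and C4 make a ring of six atoms in the transition state.

What would one expect with nothing but these structures in hand? The forecaster reasoned that a hydrogen passed round such a ring should move in the same event as the cleavage of the carbon-carbon bond, so that the path would run without an intermediate. The forecaster thought that the cyano group on C2 should help the departure of C1. It reasoned that a terminal alkyne should be a reluctant taker of hydrogen and that turning the hydroxyl oxygen into a carbonyl oxygen should be demanding, so it expected a costly climb. The forecaster judged the hydrogen transfer to be the easier motion, so O5-H5 was expected to change before C1-C2. The forecaster held that the transition state would be central.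

Each of these needs a number. What has to be agreed on at the outset is the convention: the level is B3LYP-D3(BJ)/def2-SVP in the gas phase and the energies are given in electronic energy, unless something else is named; a barrier is counted from the minimum at the reactant end of the path. A second agreement concerns the yardstick for the bonds: by bond order is meant the Wiberg bond order in the IAO basis.

Where do the hydrogen and the two carbons stand on the way up? The three bonds to look at are C4-H5, O5-H5 and C1-C2, and the calculation gives this much: at 26% of the stretch of the path in which the bonds change the electronic energy at B3LYP-D3(BJ)/def2-SVP in the gas phase is 22.4 kcal/mol above the minimum at the reactant end of the path, with C4-H5 at 1.85 Å (bond order 0.07), O5-H5 at 0.98 Å (0.77), C1-C2 at 1.92 Å (0.71).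

How high is the top? The calculation gives a 35.1 kcal/mol barrier in electronic energy above the minimum at the reactant end of the path at B3LYP-D3(BJ)/def2-SVP in the gas phase. Beside it stands a 43.6 kcal/mol barrier in electronic energy above the minimum at the reactant end of the path at ωB97M-V/def2-TZVP//B3LYP-D3(BJ)/def2-SVP in the gas phase. On the height, the blind forecast of 50.0 kcal/mol for the barrier in electronic energy above the minimum at the reactant end of the path at B3LYP-D3(BJ)/def2-SVP in the gas phase came out 14.9 kcal/mol too high.

Where along the path does that top lie? According to the calculation, the transition state lies at 58% of the stretch of the path in which the bonds change. On its position, the blind forecast that the transition state would be central holds: judged by how far the bond changes have come, the transition state is central.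

What is left of the old bonds beyond the top, and where is H5 by then? The same three bonds are the ones to inspect, and the calculation shows that at 75% of the stretch of the path in which the bonds change the electronic energy at B3LYP-D3(BJ)/def2-SVP in the gas phase is 25.9 kcal/mol above the minimum at the reactant end of the path, with C4-H5 at 1.13 Å (bond order 0.74), O5-H5 at 1.59 Å (0.13), C1-C2 at 2.30 Å (0.15).

Does one of the breaking bonds go ahead of the other? The marks to compare are those at which each bond has come midway: O5-H5 is half changed at 59% of the stretch of the path in which the bonds change, and C1-C2 is half changed at 53% of that stretch. On the sequence, the blind forecast that O5-H5 would change before C1-C2 along the path has the numbers leaning against it: they put C1-C2 ahead, though not by enough on every measure for a firm call.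

Is there any pause on the way? On the form of the path, the forecast that the path would run in one stage holds: along the path the bonds change in one stage.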